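What happens when the substrate meets the phthalimide oxyl, how large is the barrier, and what do the bonds look like at the transition state?

Let us begin with the drawn structures: `[C@@H]1(OC)C=CC([C@H](O1)[CH2:4]OC(C)=O)=O.C1(=O)[N:2]([O:3])C(=O)c2ccccc21>>[C@H]1(C(C=C[C@@H](OC)O1)=O)[CH:4]OC(C)=O.[N:2]1(C(=O)c2ccccc2C1=O)[OH:3]`. Left of the arrow stand the substrate and the phthalimide oxyl. The substrate is a six-membered ring with one ring oxygen, a methoxy group, a ketone and a carbon-carbon double bond. Outside the ring, C4 carries H4 and the acetate oxygen. The phthalimide oxyl has O3 on N2. Right of the arrow, C4 has lost H4 and O3 carries it. So the C4-H4 bond breaks and the H4-O3 bond forms.

This is a hydrogen atom transfer to the phthalimide N-oxyl radical.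

Now consider a forecast made from the drawing alone. The forecaster saw the drawings, the changing bonds, the method and the questions, and no number. The forecaster reasoned that the new H4-O3 bond would be fairly weak, because the oxyl radical would be a stabilised and sluggish abstractor. It thought the C4-H4 bond would be fairly strong. The forecaster argued that the radical at C4 would gain only modest help from the ester oxygen, because that lone pair would be tied up with the acetyl carbonyl. An electrophilic abstractor should prefer hydridic hydrogens, and the forecaster judged this site only weakly hydridic. It expected poor polar assistance at the transition state and a step running uphill. It reasoned that an ordered transition state would add a little free energy, and that the loss of zero-point energy would partly offset this. The forecaster expected the hydrogen past the midpoint and closer to O3, because the step would be uphill.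

Turning to the calculation, values are gas-phase free energy (low modes treated after Grimme, 1 atm and 298 K), counted from the complex of both partners. Behind both geometries and energies stands a neural network potential named OrbMol v2. The potential imitates ωB97M-V with def2-TZVPD. A small network trained on similar steps at the potential's target DFT level corrected the electronic energies.

The calculation puts the step at a 23.5 kcal/mol barrier; the blind forecast of 22.0 kcal/mol for the barrier was 1.5 kcal/mol too low. Beside it stands a 12.9 kcal/mol reaction energy between the path's two minima, where the products stay together as one complex. The barrier starts from a single arrangement and conformer of the partners, and a lower one may exist.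

Now the geometry. The bond that breaks shows C4-H4 measuring 1.09 Å at the path's start and C4-H4 at 1.35 Å at the saddle. The guess of 1.33 Å for C4-H4 turned out 0.02 Å too short. The nitrogen-oxygen bond of the oxyl has N2-O3 measuring 1.25 Å in the path's first minimum, N2-O3 at 1.33 Å in the transition state and N2-O3 at 1.36 Å at the end of the path. The bond that forms shows H4-O3 at 0.98 Å in the path's last minimum and H4-O3 at 1.19 Å in the transition structure. The guess of 1.19 Å for H4-O3 turned out right to the printed digit. A hydrogen bond that is not drawn joins the former H4 to a carbonyl oxygen (three bonds from C4) at the end. The correction enters the electronic energy only, and the thermal terms are the potential's own.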